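`CC(=O)[N-:5]/[N+:2](C)=[N:8]/C1CC1.C[CH:9]=[CH2:3]>>CC(=O)[N:5]1[N:2](C)[N:8](C2CC2)[CH2:3][C@@H:9]1C`

`CC(=O)[N-:5]/[N+:2](C)=[N:8]/C(F)(F)F.C[CH:9]=[CH2:3]>>CC(=O)[N:5]1[N:2](C)[N:8](C(F)(F)F)[CH2:3][C@@H:9]1C`

One class holds both reactions shown: taken from left to right as drawn, either one is a 1,3-dipolar cycloaddition of an azimine to an alkene.

A single group separates the two reactions: the cyclopropyl member bears a cyclopropyl group on N8, and the trifluoromethyl member bears a trifluoromethyl group on that atom. Two molecules stand on the left-hand side of each reaction. One is the azimine, whose unit of N5, N2 and N8 has an acetyl group and a negative formal charge on N5, a methyl group and a positive formal charge on N2, and a double bond between N2 and N8. The other is propene, whose double bond joins the terminal carbon C3 to C9, the carbon that carries the methyl group. One molecule stands on the right-hand side: a ring of five atoms, N5, N2, N8, C3 and C9, with both formal charges gone. Two bonds form in each reaction, N8-C3 and N5-C9. N8-N2 drops to a single bond, and C3-C9 drops to a single bond. The changed group stands directly on N8, an atom whose bonds change: on the left-hand side N8 is the doubly bonded end of the azimine unit, and on the right-hand side it is the ring nitrogen bound to C3. The atoms of the group itself take part in none of these bonds.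

One definition serves both members: right-hand side less left-hand side, taken between the separate, relaxed molecules of the two sides; the four reaction energies are electronic energies, computed at B3LYP-D3(BJ)/def2-SVP; which member has the lower, that is the more negative, reaction energy is said only for differences above 1.0 kcal/mol; the four numbers rest on the structures optimised in the gas phase. In the gas phase, -49.3 kcal/mol is computed as the reaction energy of the cyclopropyl member, -49.6 kcal/mol as that of the trifluoromethyl member; neither is named as the lower, since 0.3 kcal/mol is too close to call. In a conductor-like polarizable continuum model of toluene the reaction energy of the cyclopropyl member is -46.7 kcal/mol and that of the trifluoromethyl member -48.5 kcal/mol: a difference of 1.8 kcal/mol, and the trifluoromethyl member lies lower. The difference, the trifluoromethyl member's reaction energy less the cyclopropyl member's, is itself a reaction energy: that of a formal exchange, the trifluoromethyl member's reaction run forwards and the cyclopropyl member's run backwards. From the gas phase to the conductor-like model of toluene, +2.6 kcal/mol is the shift of the cyclopropyl member's reaction energy and +1.1 kcal/mol that of the trifluoromethyl member's: the difference goes from -0.3 kcal/mol to -1.8 kcal/mol, a change of 1.5 kcal/mol. For this class the count runs over 300 pairs, which draw on 222 reactions: by size, reaction energies shift by 3.3 kcal/mol in the median and differences change by 0.5 kcal/mol; eight in ten differences change by no more than 0.9 kcal/mol; 235 pairs can be ranked in the gas phase, and in the conductor-like model of toluene the ranking is unchanged in 218, reversed in none and lost, as too close, in 17; this pair was itself counted for the class. On a further pair from this class, take the difference as it stands in the gas phase and use that value in the conductor-like model of toluene: eight pairs out of ten stay within 0.9 kcal/mol; of the 235 ranked pairs the ranking survives in 218; one reaction energy alone shifts by 3.3 kcal/mol in the median, at least double the 0.5 kcal/mol of a difference; agreement between the two settings is counted; the accuracy of the continuum model is a separate matter. For this pair the rule is off by 1.5 kcal/mol, a miss outside the 0.9 kcal/mol that covers eight pairs in ten; no ranking can be given in the gas phase; in the conductor-like model of toluene the trifluoromethyl member is the lower.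

How often such an estimate holds was counted on some computed cases of the class; for further cases it may hold less often.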